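Let us put the step on the board and read it from left to right: `C[C:1](C)=[N+:6]=[N-:2].CC(=O)OC[C:9]#[C:3]C>>CC(=O)OC[C:9]1=[C:3](C)[N:2]=[N:6][C:1]1(C)C`. On the left, C1 carries two methyl groups and is bonded to N6, and N6 is bonded to the terminal N2. In the alkyne, C3 carries a methyl group, while C9 carries a methylene group whose oxygen belongs to the ester group.

As drawn, from left to right, this step is a 1,3-dipolar cycloaddition of a diazo compound to an alkyne.

Two bonds form: C1-C9 and N2-C3. C1-N6 drops to a single bond, and C9-C3 is drawn triple on the left and double on the right. The product has a ring of five atoms, running round from C1 through C9, C3 and N2 to N6. The two methyl groups stay on C1, and the methylene group stays on C9.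

Now we turn to the barrier of this step, and one saddle point can carry several numbers. From where do we count: from the separated molecules, or from the complex that the two partners form? How far does the number move when we keep the geometries and change the level of theory? And how far does it move when we place the molecules in a continuum?

Let us fix our reference. Energies are given in electronic energy at ωB97M-V/def2-TZVP//B3LYP-D3(BJ)/def2-SVP in the gas phase and a barrier is counted from the separated molecules, unless something else is named. For the saddle point of this step, the calculation gives a barrier that comes to 12.5 kcal/mol above the separated molecules, in electronic energy at ωB97M-V/def2-TZVP//B3LYP-D3(BJ)/def2-SVP in the gas phase.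

The other starting point is the minimum at the reactant end of the path, where the two partners form a complex. From there, the same saddle point has a barrier that comes to 18.0 kcal/mol above the complex of the two partners, in electronic energy at ωB97M-V/def2-TZVP//B3LYP-D3(BJ)/def2-SVP in the gas phase. How far apart do the two zeros lie where the geometries were optimised? Counted from the complex of the two partners the barrier in electronic energy at B3LYP-D3(BJ)/def2-SVP in the gas phase is 8.0 kcal/mol higher than counted from the separated molecules. The depth of the complex is no sharp number here: in a double-zeta basis close partners borrow each other's basis functions, and that lowers both the complex and the transition state by a few kcal/mol against the separated molecules.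

Now we keep every geometry in place and change the level. On the geometries optimised at B3LYP-D3(BJ)/def2-SVP, the saddle point's and those of the minima on both sides, the barrier in electronic energy above the separated molecules in the gas phase comes to 9.2 kcal/mol at B3LYP-D3(BJ)/def2-SVP, 11.3 kcal/mol at M06-2X/6-31G(d), 12.4 kcal/mol at ωB97X-D/def2-SVP and 12.5 kcal/mol at ωB97M-V/def2-TZVP. We compare two of these with the level of the geometries. In one comparison, from B3LYP-D3(BJ)/def2-SVP to M06-2X/6-31G(d)//B3LYP-D3(BJ)/def2-SVP the barrier, counted from the separated molecules, rises by 2.1 kcal/mol; both barriers are in electronic energy in the gas phase. In the other, from B3LYP-D3(BJ)/def2-SVP to ωB97X-D/def2-SVP//B3LYP-D3(BJ)/def2-SVP the barrier, counted from the separated molecules, rises by 3.2 kcal/mol; both barriers are in electronic energy in the gas phase.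

Last comes the medium, and we have four continuum settings to go through. With the first, the barrier, counted from the separated molecules, rises by 1.2 kcal/mol on the way from the gas phase into a conductor-like polarizable continuum model of toluene, at B3LYP-D3(BJ)/def2-SVP, in electronic energy. With the second, the barrier, counted from the separated molecules, rises by 1.8 kcal/mol on the way from the gas phase into the SMD (solvation model based on density) continuum model of toluene, at B3LYP-D3(BJ)/def2-SVP, in electronic energy. With the third, the barrier, counted from the separated molecules, rises by 2.2 kcal/mol on the way from the gas phase into a conductor-like polarizable continuum model of acetonitrile, at B3LYP-D3(BJ)/def2-SVP, in electronic energy. With the fourth, the barrier, counted from the separated molecules, rises by 2.3 kcal/mol on the way from the gas phase into the SMD (solvation model based on density) continuum model of acetonitrile, at B3LYP-D3(BJ)/def2-SVP, in electronic energy.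

Where does the step lead? We go to the other end of the path, the ring on the right of the board. The step shows a -49.8 kcal/mol reaction energy between the minima at the two ends of the path, in electronic energy at B3LYP-D3(BJ)/def2-SVP in the gas phase. It also shows a -55.8 kcal/mol reaction energy between the minima at the two ends of the path, in electronic energy at ωB97M-V/def2-TZVP//B3LYP-D3(BJ)/def2-SVP in the gas phase.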